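Which groups sit on the reacting atoms? In `COC(=O)[CH:4]=[N+:7]=[N-:2]` the carbon C4 bears one hydrogen and a methyl ester group, and it is bonded to N7, the central nitrogen of the chain, which carries the positive formal charge. N2, the terminal nitrogen, carries the negative one. In `CS[CH:6]=[CH2:5]` the carbon C6 bears one hydrogen and a methylthio group, attached through sulfur, while C5 is a methylene end with two hydrogens.

What is the reaction as drawn? It reads `COC(=O)[CH:4]=[N+:7]=[N-:2].CS[CH:6]=[CH2:5]>>COC(=O)[C@H:4]1[N:7]=[N:2][C@@H:6](SC)[CH2:5]1`.

As drawn, from left to right, this step is a 1,3-dipolar cycloaddition of a diazo compound to an alkene.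

What stands on the product side? The single molecule `COC(=O)[C@H:4]1[N:7]=[N:2][C@@H:6](SC)[CH2:5]1` holds a ring of five atoms, running C4, N7, N2, C6, C5 and back to C4. Neither N7 nor N2 carries a formal charge there.

Which bonds are new? C4-C5 forms, joining the ester-bearing carbon to the methylene end. N2-C6 forms, joining the terminal nitrogen to the carbon with the methylthio group.

Which bonds are gone? The drawing shows no pair of bonded atoms coming apart. Its double bonds are what give way: C4-N7 drops to a single bond, and C5-C6 drops to a single bond.

What do the ring carbons carry? C4 and C6 each keep their hydrogen and their group, and both are drawn as stereocentres.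

By reaction energy is meant the difference between the separate, relaxed molecules of the two sides; the comparison is of electronic energies in the gas phase; both levels are run on one set of geometries, from B3LYP-D3(BJ)/def2-SVP. This step's reaction energy reads -28.5 kcal/mol at B3LYP-D3(BJ)/def2-SVP and -23.2 kcal/mol at B3LYP-D3(BJ)/def2-TZVP: the reaction energy shifts by +5.3 kcal/mol. Within the class, over 719 counted steps, the median shift is +4.7 kcal/mol and eight of ten fall between +3.8 kcal/mol and +6.3 kcal/mol; among those counted, this step lies inside that span. As to a further step of the class, its reaction energy at B3LYP-D3(BJ)/def2-SVP plus 4.7 kcal/mol stands for the one at B3LYP-D3(BJ)/def2-TZVP; 1.6 kcal/mol is the margin (how far that span reaches from its median); the margin is on the shift between the two levels alone, not on how accurate either level is. Applied to this step, the rule turns -28.5 kcal/mol into -23.8 kcal/mol (plus 4.7 kcal/mol); at B3LYP-D3(BJ)/def2-TZVP the calculation gives -23.2 kcal/mol; the difference, 0.6 kcal/mol, is inside the margin. With the geometries unchanged, a better level, ωB97M-V/def2-TZVP, gives this step a reaction energy of -33.4 kcal/mol.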